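The drawing gives the step as `C=CC[N:1]=[N+:9]=[N-:7].C[C:2]#[C:4]Br>>C=CC[n:1]1[n:9][n:7][c:4](Br)[c:2]1C`. As drawn, from left to right, this step is a 1,3-dipolar cycloaddition of an azide to an alkyne. On the azide side, the reacting atom N1 carries an allyl group, joined through its methylene carbon, and is bonded on its other side to N9, the central nitrogen with the formal positive charge. N9 is bonded in turn to N7, the terminal nitrogen with the formal negative charge, and N7 bears no substituent. On the alkyne side, the two reacting carbons are joined by the triple bond C2-C4: C2 carries a methyl group and C4 carries a bromine atom. N1-C2 forms between the allyl-bearing nitrogen and the methyl-bearing carbon, and N7-C4 forms between the terminal nitrogen and the bromine-bearing carbon. The product is a five-membered ring of N1, N9, N7, C4 and C2, with no formal charges. In it, the allyl group on N1 and the methyl group on C2 stand on neighbouring ring atoms, and the bromine atom on C4 stands next to N7. All barriers rest on electronic energies from B3LYP-D3(BJ)/def2-SVP; the zero of every barrier is the separated molecules; no structure was relaxed in a solvent model: each such model acts on the gas-phase geometries as they are. For this step the calculation gives a barrier of 16.1 kcal/mol in a conductor-like polarizable continuum model of acetonitrile and of 14.8 kcal/mol in the SMD (solvation model based on density) continuum model of acetonitrile; the shift with the change of model is -1.3 kcal/mol. Among the steps counted for the class, 465 in all, a median shift of -1.1 kcal/mol is found, and a span of -1.3 kcal/mol to -0.8 kcal/mol for eight of ten; this step, itself counted, lies at the lower edge of that span. Where a further step of this class comes in, the class's rule gives that step's barrier in the SMD model of acetonitrile as the one in the conductor-like model of acetonitrile less 1.1 kcal/mol; the margin on that is 0.3 kcal/mol, the farthest that the span runs from its median; such a margin leaves each model's own error aside. Taking this step as the case, 16.1 kcal/mol less 1.1 kcal/mol is 15.0 kcal/mol, while the SMD model of acetonitrile gives 14.8 kcal/mol, a distance of 0.2 kcal/mol, inside the margin; without the 1.1 kcal/mol of the rule the gap is 1.3 kcal/mol.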